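Where on the path from open chain to ring does the transition state of `CC(C)C[C:5](/[CH:8]=[CH:9]\[CH:2]=[CH:4]\C)=[C:3]=O>>CC(C)C[C:5]1=[CH:8][CH:9]=[CH:2][C@@H:4](C)[C:3]1=O` lie?

The step drawn here, read from left to right, is a six-electron ring closure of a dienylketene to a cyclohexa-2,4-dienone.

The reactant ends in a ketene: C3 is double-bonded to oxygen and to C5. C5 also carries an isobutyl group and starts a chain of four carbons, C8, C9, C2 and C4, with double bonds at C8-C9 and C2-C4. C4 bears a methyl group and one hydrogen. One bond forms, C3-C4, and no bond breaks. The product holds a six-membered ring. C5-C8 and C9-C2 each rise to a double bond, while C3-C5, C8-C9 and C2-C4 each drop to a single bond. C3 ends as the ring's carbonyl carbon, and C4 ends as a ring carbon with its methyl group and hydrogen. Three questions are open. How long is the new bond at the saddle point? How far has it come? Do the five remaining bonds of the ring show a shift of their own there?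

The optimised saddle point has C3-C4 at 2.23 Å at the transition state, against C3-C4 at 1.54 Å at the product end of the path. By bond order is meant the Wiberg bond order in the IAO basis, by charge the IAO charge, at B3LYP-D3(BJ)/def2-SVP. The closing bond shows a C3-C4 bond order of 0.26 at the transition state, and C3-C4 stands at 25% of its change in bond order. The two ring bonds that end up double show a C5-C8 bond order of 1.26 and a C9-C2 bond order of 1.26. The three that end up single show a C3-C5 bond order of 1.44, a C8-C9 bond order of 1.57 and a C2-C4 bond order of 1.57. The transition state is early. The path runs in one stage.

How do the two atoms of the new bond stand in charge? C3 carries a charge of 0.42 e on C3 at the reactant end of the path, beside a charge of 0.37 e on C3 at the transition state. C4 carries a charge of -0.12 e on C4 at the reactant end of the path, beside a charge of -0.15 e on C4 at the transition state.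

What remains is the height of the climb and the end of the step. Unless something else is named, an energy here is an electronic energy at M06-2X/def2-TZVP on geometries from B3LYP-D3(BJ)/def2-SVP in the gas phase, and a barrier is counted from the reactant at its lowest located minimum. The climb comes out as a barrier of 11.9 kcal/mol in electronic energy above the reactant at its lowest located minimum at M06-2X/def2-TZVP//B3LYP-D3(BJ)/def2-SVP in the gas phase. The step ends with a -25.9 kcal/mol reaction energy in electronic energy between the separate, relaxed molecules of the two sides at M06-2X/def2-TZVP//B3LYP-D3(BJ)/def2-SVP in the gas phase.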